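Start with what sits on the reacting atoms in the step as drawn: `C/[N:5]=[C:1](\C)[O:8][C:4](=O)c1ccco1>>C[N:5]([C:1](C)=[O:8])[C:4](=O)c1ccco1`. The step drawn here, read from left to right, is a Mumm rearrangement.

On the left, `C/[N:5]=[C:1](\C)[O:8][C:4](=O)c1ccco1` is a single molecule, and no second molecule takes part in the step. C1 carries a methyl group, a double bond to N5 and a single bond to O8. N5 carries a methyl group of its own and no hydrogen. O8 links two carbons, with a single bond to C1 and a single bond to C4. C4 is a carbonyl carbon. Its carbonyl oxygen carries no label and keeps its double bond to C4 on both sides of the arrow. The third group on C4 is a furan ring, joined through the ring carbon next to the ring oxygen. That ring has five atoms and appears unchanged on the right.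

N5 and O8 are both bonded to C1, so the atom that receives C4 stands one atom away from the atom that gives it up. The acyl group made of C4, its carbonyl oxygen and the furan ring passes from O8 to N5 within the one molecule. The O8-C4 bond breaks and the N5-C4 bond forms. C1-O8 rises to a double bond and C1-N5 drops to a single bond. No hydrogen moves, and both methyl groups stay on the atoms that carried them.

The product, `C[C:1](=[O:8])[N:5](C)[C:4](=O)c1ccco1`, is an imide: N5 now bears the acetyl group built on C1 and the furan carbonyl group on C4, beside its methyl group, and O8 is now the carbonyl oxygen of C1.

Electronic energies in the gas phase, barriers from the reactant at its lowest located minimum; both levels on geometries from B3LYP-D3(BJ)/def2-SVP. This step's barrier is 23.1 kcal/mol at M06-2X/def2-TZVP and 20.3 kcal/mol at ωB97M-V/def2-TZVP: it moves by -2.8 kcal/mol. Its class, 110 steps computed alike, has a median of -2.6 kcal/mol for that change, with eight of ten from -2.9 kcal/mol to -2.1 kcal/mol: this step lies inside that span. A next step of this class computed alike: its barrier at M06-2X/def2-TZVP plus the class's median, give or take 0.5 kcal/mol, is what to expect at ωB97M-V/def2-TZVP: it held in eight of ten or more of these steps. For this step too the sum came within the allowance: 20.5 kcal/mol, 0.2 kcal/mol from its barrier at ωB97M-V/def2-TZVP; with nothing added the two barriers lie 2.8 kcal/mol apart; this step is one of the 110 steps counted.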